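Start with the groups on and next to the reacting atoms in this drawing: `CC(=O)c1ccc([SiH2:1][CH2:2]/[CH:9]=[CH:8]/C)cc1>>CC(=O)c1ccc([SiH2:1][C@@H:8](C)[CH:9]=[CH2:2])cc1`. As drawn, from left to right, this step is a 1,3-silyl shift of an allylsilane. What do you see at silicon? Si1 carries two hydrogens and a benzene ring, and that ring has an acetyl group para to silicon. What is on the left, then? It is an aryl silane with an unbranched butenyl chain: Si1 is bonded to the methylene carbon C2, and C2 is bonded to C9. A trans double bond joins C9 to C8, and C8 bears a methyl group and one hydrogen. And on the right? The product is an aryl silane with a branched butenyl chain: Si1 is bonded to C8, which bears the methyl group, one hydrogen and C9. The double bond now joins C9 to C2, which is the methylene end of a vinyl group. Which bonds change? Si1-C8 forms and Si1-C2 breaks, as silicon passes from C2 to C8. C2-C9 rises to a double bond, and C9-C8 drops to a single bond. What is new at C8? In the product it is a stereocentre, drawn with one defined configuration. The two levels differ in how the energy is computed, not in the structures: the geometries are those of B3LYP-D3(BJ)/def2-SVP; a reaction energy is the difference between the reactant and the product, each at its lowest located minimum; the energies are electronic, in the gas phase. The reaction energy of this step is 4.6 kcal/mol at B3LYP/def2-SVP, 3.9 kcal/mol at B3LYP-D3(BJ)/def2-SVP: the reaction energy shifts by -0.7 kcal/mol. In this class, with 227 steps counted, the shift has a median of -2.0 kcal/mol, eight of ten from -2.8 kcal/mol to -0.7 kcal/mol; this step is among those counted and lies at the upper end of that span. On a further step of the class, its reaction energy at B3LYP/def2-SVP less 2.0 kcal/mol stands for the one at B3LYP-D3(BJ)/def2-SVP; 1.3 kcal/mol is the margin (how far that span reaches from its median); it is the shift's spread that the margin measures: how near either level comes to the true value is another matter. For this step the rule yields 4.6 kcal/mol less 2.0 kcal/mol, that is 2.6 kcal/mol, against 3.9 kcal/mol at B3LYP-D3(BJ)/def2-SVP; the difference, 1.3 kcal/mol, is inside the margin.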